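The bonds to be made in `CCC[C:9]#[N+:4][S-:6].CC(C)(C)[C:1]#[CH:5]>>CCC[c:9]1[n:4][s:6][cH:5][c:1]1C(C)(C)C` are C9-C1 and S6-C5. In `CCC[C:9]#[N+:4][S-:6]`, C9 carries the propyl chain and is triply bonded to N4, which has a formal positive charge and is joined to S6, with its formal negative charge. In `[CH:5]#[C:1]C(C)(C)C`, C1 carries the tert-butyl group and is triply bonded to C5, the terminal carbon, which bears one hydrogen. Both C9-N4 and C1-C5 are drawn as triple bonds on the left and as ring bonds on the right. The new ring has five atoms, C9, N4, S6, C5 and C1, with the propyl chain on C9, the tert-butyl group on C1 and the hydrogen on C5. As drawn, from left to right, this step is a 1,3-dipolar cycloaddition of a nitrile sulfide to an alkyne.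

How high does the saddle point of this step stand, and how far does that number differ from one level of theory to another? And what is the energy of the whole step? The saddle point and the minima on both sides were optimised at B3LYP-D3(BJ)/def2-SVP, and each other level is a single point on those geometries. Barriers are counted from the separated molecules; unless something else is named they are given in electronic energy, in the gas phase, at B3LYP-D3(BJ)/def2-SVP. The calculation finds an 11.8 kcal/mol barrier in electronic energy above the separated molecules at B3LYP-D3(BJ)/def2-SVP in the gas phase for this step. A single point at the first of the other levels gives a 16.6 kcal/mol barrier in electronic energy above the separated molecules at M06-2X/6-31G(d)//B3LYP-D3(BJ)/def2-SVP in the gas phase. The remaining single point yields an 11.6 kcal/mol barrier in electronic energy above the separated molecules at PBE0-D3(BJ)/def2-SVP//B3LYP-D3(BJ)/def2-SVP in the gas phase.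

The whole step, from the two reactants to `CCCc1nscc1C(C)(C)C`, also has its number at each level. The geometry's own level has a reaction energy in electronic energy between the separate, relaxed molecules of the two sides at B3LYP-D3(BJ)/def2-SVP in the gas phase that comes to -76.4 kcal/mol. The first single point gives a reaction energy in electronic energy between the separate, relaxed molecules of the two sides at M06-2X/6-31G(d)//B3LYP-D3(BJ)/def2-SVP in the gas phase that comes to -78.1 kcal/mol. The remaining single point yields a reaction energy in electronic energy between the separate, relaxed molecules of the two sides at PBE0-D3(BJ)/def2-SVP//B3LYP-D3(BJ)/def2-SVP in the gas phase that comes to -86.7 kcal/mol.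

What separates each single-point barrier from the barrier at the geometry's own level? Taking the single points in turn, in electronic energy in the gas phase, the change from B3LYP-D3(BJ)/def2-SVP to M06-2X/6-31G(d)//B3LYP-D3(BJ)/def2-SVP raises the barrier, counted from the separated molecules, by 4.7 kcal/mol. For the remaining one, in electronic energy in the gas phase, the change from B3LYP-D3(BJ)/def2-SVP to PBE0-D3(BJ)/def2-SVP//B3LYP-D3(BJ)/def2-SVP moves the barrier, counted from the separated molecules, by 0.3 kcal/mol, which counts as about the same.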